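`[O:3](C)[c:7]1ccc[cH:6][c:1]1-[n:9]1[c:2]2[n:5]ccc(-c3cnccc3C)c2c[n:8]1`

Start with the atoms that flank the bond between N9 and C1 in this molecule: `[O:3](C)[c:7]1ccc[cH:6][c:1]1-[n:9]1[c:2]2[n:5]ccc(-c3cnccc3C)c2c[n:8]1`. That bond is the moving part, and it ties a benzene ring to the five-membered ring of a fused bicycle, whose other ring is a pyridine-type ring holding N5 next to C2. A methylpyridine hangs from the far edge of the bicycle, away from this bond. Of the four atoms beside the axis, N8 is bare, C2 belongs to a fused ring, C6 bears a hydrogen and C7 bears a methoxy group. The step is a biaryl-type turn through the plane. At the top of the barrier C2 faces C6 and N8 faces C7. A second flat form, C2 beside C7, was left out. H6 and O3 sit on opposite edges of the benzene ring, and N5 and N8 sit on opposite edges of the bicycle. Behind the geometries and energies stands the neural network potential OrbMol v2.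

The forecaster began from N8, a bare nitrogen with an in-plane lone pair and no hydrogen, and from C2, whose neighbour N5 also aimed a lone pair toward the aryl ring. On the side of C6, H6 pointed at N5, and the forecaster took that contact for a mild attraction, somewhat crowded but still a weak pull that helped the rings lie flat, alongside the gain from conjugation between them. On the other side, C7 brought O3 up against N8, and the meeting of two atoms rich in lone pairs looked like the main cost of lying flat. The forecaster judged that the five-membered ring splayed its outer angles enough to spare any hard clash, that the methyl on O3 stayed pointed away, and that the ring could open its angles a little at the top. A twisted resting shape therefore seemed likely, set by the balance of those attractions against the repulsion between O3 and N8. The barrier was pictured as small, since it was mostly electrostatic repulsion partly repaid by conjugation and the contact at N5.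

Here is what the calculation found, read at the starting form, the top of the barrier and the final form. The geometry comes first, and the energy after it. The potential mimics ωB97M-V/def2-TZVPD. The angle between the two ring planes reads 0° at the top of the barrier, against about 75° in the starting form and about 75° in the final form. The guess for the twist at the start, 45°, lay about 30° too narrow. The dihedral angle C2-N9-C1-C7 measures 180° at the top of the barrier. N9-C1 stands at 1.43 Å at the top of the barrier, against 1.42 Å in the starting form and 1.42 Å in the final form, and the angle N8-N9-C1 keeps the value 121° from start to end. Where C2 passes C6, the nearest approach is N5···H6 at 2.12 Å. At the top of the barrier, where N8 meets C7, N8···O3 is down to 2.58 Å. Numbers mean gas-phase electronic energy, counted from the starting form. The full turn costs a barrier of 6.4 kcal/mol. The barrier rests on one initial conformer. The end minus the start comes to 0.1 kcal/mol, and the two count as level. The forecast of 3.0 kcal/mol for the barrier ended up 3.4 kcal/mol too low.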